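`C1(/c2[c:9]([CH2:1]CC1)[c:2](-[c:7]1[c:6]3[cH:4]cccc3cc[cH:5]1)[n:3]c(N)n2)=C\c1cccc2ccccc21`

The core of this molecule is a pyrimidine with an amino group on the carbon between its ring nitrogens. Along one edge the pyrimidine is fused to a carbon ring with a chain of methylene groups, and that ring ends in an exocyclic double bond leading out to a naphthalene. A second naphthalene sits directly on the pyrimidine, held by the single bond C2-C7. Here it is: `C1(/c2[c:9]([CH2:1]CC1)[c:2](-[c:7]1[c:6]3[cH:4]cccc3cc[cH:5]1)[n:3]c(N)n2)=C\c1cccc2ccccc21`.

Our interest lies with that second naphthalene, which can spin about C2-C7 against the pyrimidine. The start and the end of this motion carry the same drawing. A neural network potential named OrbMol v2 produced both geometries and energies. Each ring offers two flanks to the turning bond, and during the passage those flanks meet. The motion is a turn about the bond between two aromatic rings, through the plane. Next to the axis, N3 is bare, C9 belongs to a fused ring, C5 bears a hydrogen and C6 belongs to a fused ring. H5 is the hydrogen on C5. The other labels to keep in view are H1, on the methylene bonded to C9, and H4, on the ring carbon bonded to C6.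

As the rings pass, which atoms of one face which atoms of the other? How far does the twist angle travel, how near do the hydrogens come, and does the ring bond give way at all? What does the passage cost, and do the two ends finish level?

In the flat form C9 lines up with C5, and N3 with C6. A second flat form, C9 beside C6, was left out. The twist of one ring against the other moves from about 70° through 5° at the saddle to about 75°. The torsion angle C9-C2-C7-C6 measures -176° in the transition state. Where C9 passes C5, H1···H5 closes to 1.85 Å in the transition state. Where N3 passes C6, N3···H4 closes to 2.08 Å at the saddle point. At the saddle point the angle C2-C7-C5 comes to 120°; it is 119° in the first minimum and 120° in the second minimum. C2-C7 moves from 1.49 Å through 1.51 Å at the saddle point to 1.49 Å.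

Now the energies. Barriers start from the starting minimum, in gas-phase electronic energy. The passage costs a 15.4 kcal/mol barrier. One starting conformer underlies the barrier. End minus start comes to 0.5 kcal/mol, and the two count as level. The potential was fitted to ωB97M-V with def2-TZVPD.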